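The forecaster thought first of a carbon that gives up both of its hydrogens at once. In `NC(=O)C(=O)[CH2:5][NH2:4]` the atom C5 carries H5a, H5b, the amino nitrogen N4 and a ketone carbon. The step is `NC(=O)C(=O)[CH2:5][NH2:4]>>NC(=O)C(=O)[C-:5]=[NH2+:4].[H][H]`. C5-H5a breaks, C5-H5b breaks, and H5a-H5b forms. The reacting atoms C5, H5a and H5b make a ring of three atoms at the transition state.

How costly would that be? The forecaster reasoned that two ordinary bonds from carbon to hydrogen would be traded for one bond between the hydrogens and a divalent carbon. It reasoned that the amino group would feed its lone pair into the empty orbital on that carbon. It thought that the neighbouring carbonyl group would take up density from the carbon lone pair. The forecaster expected this push and pull to bring the barrier down from that of a bare alkyl case. It still expected a large price for making the new bond while both old bonds are stretched.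

Where on the path would the saddle point lie? The forecaster reasoned that a step with so unfavourable an outcome should have a transition state that looks like the product. It expected the carbon to show its divalent character there already.

What of the lengths? The forecaster pictured an unsymmetric departure, in which one hydrogen would leave like a hydride and the other like a proton. It expected C5-H5b to be strongly stretched. It expected H5a-H5b to stand close to the distance in free dihydrogen.

Now the geometry of the calculation. Both bonds from carbon to hydrogen start alike, with C5-H5a measuring 1.10 Å at the reactant end of the path and C5-H5b measuring 1.10 Å. The saddle point shows H5a-H5b at 0.88 Å and C5-H5a at 1.78 Å and C5-H5b at 1.35 Å at the transition state. For reference, the calculation gives H5a-H5b measuring 0.76 Å at the product end of the path.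

How far have the bonds changed? A word on the scheme: bond orders are Wiberg bond orders in the IAO basis and charges are IAO charges, at B3LYP-D3(BJ)/def2-SVP. The calculation finds that the bond order of C5-H5a at the transition state, 0.26, is smaller than that of C5-H5b, 0.43. For the new bond it gives an H5a-H5b bond order of 0.52 at the transition state. Over the whole set, on average the three forming and breaking bonds stand at 60% of their change in bond order. As for the course of the path, the path has a single stage.

How high is the climb? On the convention: unless something else is named, an energy here is an electronic energy at ωB97M-V/def2-TZVP on geometries from B3LYP-D3(BJ)/def2-SVP in the gas phase, and a barrier is counted from the minimum at the reactant end of the path. The calculation gives a barrier of 77.6 kcal/mol in electronic energy above the minimum at the reactant end of the path at ωB97M-V/def2-TZVP//B3LYP-D3(BJ)/def2-SVP in the gas phase.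

The verdicts come item by item. On the height, the blind forecast of 80.0 kcal/mol for the barrier in electronic energy above the minimum at the reactant end of the path at ωB97M-V/def2-TZVP//B3LYP-D3(BJ)/def2-SVP in the gas phase came out 2.4 kcal/mol too high. On the place of the saddle point, the blind forecast that the transition state would be late does not hold: the saddle point is central. On the new bond, the blind forecast of 1.02 Å for H5a-H5b at the transition state came out 0.14 Å too long, which counts as a hit. On the breaking bond, the forecast of 1.55 Å for C5-H5b came out 0.20 Å too long.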